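What could the forecaster see? The structures, the bonds that change, the level, the medium and what was asked. What could it not see? Any number of the calculation. The reaction as drawn is `[c:9]1(Oc2ncc(cc2NS(=O)(=O)c2cc(Cl)c(cc2)Cl)Cl)cnc(C#N)[cH:8][cH:7]1.[CH3:6]>>N(S(c1cc(Cl)c(cc1)Cl)(=O)=O)c1c(ncc(Cl)c1)O[C:9]1[C@H:7]([CH:8]C(=NC=1)C#N)[CH3:6]`. As drawn, the step is an attack of a small carbon radical on a ring carbon of a six-membered aromatic ring.

What can be read off the drawing? The substrate has a six-membered ring with one nitrogen. One ring carbon bears the cyano group, and C9 bears the oxygen that links to the second ring. C7 carries a hydrogen and sits between C9 and C8. C6 is the carbon of the methyl radical. C7-C6 forms, and in the product C7 carries both the methyl group and its hydrogen. Two things have to be known: how high the barrier is, and how long C7-C6 is at the saddle point.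

The forecaster pictured the unpaired electron spreading over C8, the ring nitrogen and C9. It reasoned that the cyano group would stabilise that spin further (probably a mistake, as that group sits meta to C7, where it cannot delocalise the unpaired electron), and that the product should be more stable than the one from plain benzene. The forecaster judged the methyl radical to be mildly nucleophilic, so it should favour this ring with its nitrogen and cyano group. The forecaster expected the electronic barrier to lie below that of benzene. It argued that joining two species should cost translational and rotational entropy, and that this cost should come on top of the electronic barrier. The forecaster reasoned that a step giving off heat should have an early transition state with a long forming bond. It expected the activated ring to push C7-C6 slightly longer.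

What stands behind the numbers? Both energies and geometries stem from the neural network potential OrbMol v2. Gas-phase free energy (low modes treated after Grimme, 1 atm and 298 K) is meant, measured from the separated molecules.

How large is the barrier, then? The step faces a barrier that comes to 17.4 kcal/mol. The blind guess of 15.5 kcal/mol for the barrier proved 1.9 kcal/mol too low. The path started from a single starting conformer.

And what separates the two sides in energy? The answer is a reaction energy of -5.4 kcal/mol between the isolated, relaxed molecules of both sides.

How far do the two ring bonds at C7 stretch? The calculation yields C8-C7 of length 1.38 Å at the path's start and C7-C9 measuring 1.38 Å at the path's start. Next stand C8-C7 measuring 1.41 Å in the transition structure and C7-C9 measuring 1.41 Å in the transition structure. Then come C8-C7 measuring 1.49 Å at the path's end and C7-C9 measuring 1.49 Å in the path's last minimum.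

What remains is the new bond. For it the optimised structures give C7-C6 at 1.54 Å at the product end and C7-C6 measuring 2.19 Å at the saddle point. The forecast of 2.28 Å for C7-C6 turned out 0.09 Å too long. The potential was fitted to ωB97M-V in def2-TZVPD. To match DFT on similar steps, the energy of the separated reactants was raised by four tenths of a kcal/mol.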